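Start with the groups on the reacting atoms as drawn in the step `C=[C:3](C)[NH:8][CH2:9][N:4](C)C>>[NH:8]=[CH2:9].C=[C:3](C)[N:4](C)C`. The steps of one class all share one pattern of changing bonds between the same elements; in this step a carbon-nitrogen bond forms, two carbon-nitrogen bonds break and a carbon-nitrogen single bond becomes a double bond; the members are steps that start from one molecule, taken from a public data set and computed anew. The class takes in which changing bonds share an atom and leaves out all else in a structure; in size the members go up to 10 non-hydrogen atoms.

The reactant is a single open-chain molecule. C3 is an alkene carbon with no hydrogen: it carries a methyl group, a double bond to a terminal methylene, and N8. N8 is a secondary amine nitrogen with one hydrogen, and it links C3 to C9. C9 is a methylene carbon and the one carbon of the chain that bears two nitrogens, N8 and N4. N4 is a tertiary amine nitrogen with two methyl groups besides its bond to C9. Along the chain, C3 and N4 stand three bonds apart, through N8 and C9.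

In the step, N4-C3 forms, and C3-N8 and N4-C9 break. At the saddle point, N4, C3, N8 and C9 form a ring of four atoms. Two molecules come out of the one. The first is methanimine, in which C9-N8 rises to a double bond. The second is an enamine, in which the alkene carbon C3 now bears the dimethylamino nitrogen N4.

Counted from the minimum at the reactant end of the path: electronic energies, gas phase, geometries from B3LYP-D3(BJ)/def2-SVP throughout. This step's barrier reads 74.1 kcal/mol at M06-2X/def2-TZVP and 73.5 kcal/mol at ωB97M-V/def2-TZVP, a move by -0.6 kcal/mol. Of its class 162 steps are computed alike: for them that move has a median of -1.2 kcal/mol, and eight of ten lie between -1.9 kcal/mol and -0.5 kcal/mol: this step lies inside that span. For a next step of this class computed alike: add the class's median to the barrier at M06-2X/def2-TZVP and allow for 0.7 kcal/mol: in eight of ten or more of these steps the sum lay that near the barrier at ωB97M-V/def2-TZVP. This step's own barriers, 74.1 kcal/mol at M06-2X/def2-TZVP and 73.5 kcal/mol at ωB97M-V/def2-TZVP, differ by 0.6 kcal/mol; the sum with the median, 72.9 kcal/mol, is 0.6 kcal/mol off, within the allowance. This step is itself among the 162 steps counted.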